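`FC(F)(F)[N+:4]([CH-:8][CH:5]=[CH2:2])=[CH2:6]`

A trifluoromethyl group sits on N4, the atom next to the reacting carbon C6, in the reaction drawn as `FC(F)(F)[N+:4]([CH-:8][CH:5]=[CH2:2])=[CH2:6]>>FC(F)(F)[N:4]1[CH:8]=[CH:5][CH2:2][CH2:6]1`. As drawn, from left to right, this step is a 1,5-electrocyclisation of a C-vinyl azomethine ylide. The reactant is an open chain of five atoms, C6, N4, C8, C5 and C2, with the trifluoromethyl group as a branch at N4. C6 is a methylene end, doubly bonded to N4, which carries the formal positive charge. C8 carries one hydrogen and the formal negative charge, and it links N4 to C5. C5 is doubly bonded to C2, the second methylene end. The product is a five-membered ring of those same atoms and carries no formal charge. The one new bond is C6-C2, which closes the ring, and no bond is lost outright. N4-C6 drops to a single bond, C5-C2 drops to a single bond, and C8-C5 rises to a double bond. Only the level of the energy changes: the geometries are those of B3LYP-D3(BJ)/def2-SVP; the energies are electronic, in the gas phase; reaction energies are differences between the reactant and the product, each at its lowest located minimum. For this step the calculation gives a reaction energy of -55.0 kcal/mol at M06-2X/def2-TZVP and of -58.5 kcal/mol at ωB97M-V/def2-TZVP; the shift is -3.5 kcal/mol. Over 124 counted steps of this class, shifts run from -4.4 kcal/mol to -2.1 kcal/mol in eight cases of ten, with a median of -3.5 kcal/mol; this step is among those counted and lies inside that span. As to a further step of the class, take 3.5 kcal/mol off the value at M06-2X/def2-TZVP, and the result estimates its reaction energy at ωB97M-V/def2-TZVP, with a margin of 1.4 kcal/mol, that span's farthest reach from its median; that margin is on the change of level alone. Worked on this step, -55.0 kcal/mol less 3.5 kcal/mol makes -58.5 kcal/mol: the value at ωB97M-V/def2-TZVP, to the tenth.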